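`C=C/[CH:7]=[CH:8]\[CH:5]=[CH:9]/[CH2:1]C1CCC1>>C=C[CH2:7]/[CH:8]=[CH:5]\[CH:9]=[CH:1]\C1CCC1`

`C=C/[CH:7]=[CH:8]\[CH:5]=[CH:9]/[CH2:1]c1ccc(C(F)(F)F)cc1>>C=C[CH2:7]/[CH:8]=[CH:5]\[CH:9]=[CH:1]\c1ccc(C(F)(F)F)cc1`

Each of the two reactions drawn here, read from left to right, is a [1,5]-sigmatropic hydrogen shift.

Same in both, reading along the chain from the left: a terminal vinyl group, then C7 and C8, then C5 and C9, then C1, a methylene carbon that carries the varied group. That makes an open-chain triene, three carbon-carbon double bonds in a row with one single bond between neighbours. The two inner double bonds, C8-C7 and C9-C5, are drawn cis. The terminal vinyl group stands unchanged on both sides of the arrow.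

The hydrogen H1 starts on C1 and ends on C7: H1-C7 forms and H1-C1 breaks. In the same step C1-C9 rises to a double bond and C5-C8 rises to a double bond, while C9-C5 drops to a single bond and C8-C7 drops to a single bond.

The one change is the group on C1. The cyclobutyl member has a cyclobutyl group there, the 4-(trifluoromethyl)phenyl member a 4-(trifluoromethyl)phenyl group. In both, the group sits directly on a reacting atom, the carbon whose bond to H1 breaks. The cyclobutyl group is a saturated ring of four carbons. The other group is a benzene ring with a trifluoromethyl group opposite the point of attachment.

Products: C7 is now a methylene carbon between the vinyl group and C8, and C8, C5, C9 and C1 make up a diene. The varied group stays on C1, now a doubly bonded carbon, and C1-C9 is drawn trans.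

The numbers compared are barriers at B3LYP-D3(BJ)/def2-SVP in the gas phase; a gap is called only where it is larger than 1.0 kcal/mol; the zero of both barriers is the reactant at its lowest located minimum; both kinds of energy rest on the geometries computed at B3LYP-D3(BJ)/def2-SVP, and the harmonic frequencies are computed there too; a free energy here means 298.15 K and an ideal gas at 1 atm for every molecule.

In electronic energy the calculation gives 39.7 kcal/mol for the cyclobutyl member and 35.9 kcal/mol for the 4-(trifluoromethyl)phenyl member: the two lie 3.8 kcal/mol apart, and the 4-(trifluoromethyl)phenyl member has the lower barrier.

For the cyclobutyl member the barrier in free energy is 37.6 kcal/mol, for the 4-(trifluoromethyl)phenyl member it is 34.6 kcal/mol, a gap of 3.0 kcal/mol with the 4-(trifluoromethyl)phenyl member as the lower.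

Between electronic energy and free energy the two barriers move by -2.1 kcal/mol (the cyclobutyl member) and -1.3 kcal/mol (the 4-(trifluoromethyl)phenyl member): the gap (the 4-(trifluoromethyl)phenyl member's barrier less the cyclobutyl member's) goes from -3.8 kcal/mol to -3.0 kcal/mol and so moves by 0.8 kcal/mol.

For the 243 pairs counted in this class, which 139 reactions make up, the median size of a barrier's move is 1.7 kcal/mol, that of a gap's move 0.3 kcal/mol; 0.7 kcal/mol or less is the move of eight gaps in ten; the order that is called in electronic energy, in 113 pairs, stands in free energy in 102, is turned round in none and is too close to call in 11; the class's count takes in this pair too.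

With a further pair of the class in view, carry the gap over from electronic energy to free energy unchanged and allow 0.7 kcal/mol, which covers eight cases of ten; a single barrier is another matter: its median move, 1.7 kcal/mol, is at least twice the gap's, 0.3 kcal/mol; none of these numbers says how accurate the harmonic treatment is.

This pair's gap moves by 0.8 kcal/mol, beyond the allowance of 0.7 kcal/mol; the order of the two holds, with the 4-(trifluoromethyl)phenyl member the lower in electronic energy as in free energy.

How often such an estimate holds was counted on some computed cases of the class; for further cases it may hold less often.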